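`C/[N:1]=[CH:5]\C.C[CH2:7][CH3:6]`

Start with the bonds H7-C5, H6-N1, C7-H7, C6-H6, C7-C6 and C5-N1: these are the ones you have to make, break or change in this reaction, `C/[N:1]=[CH:5]\C.C[CH2:7][CH3:6]>>C[CH:7]=[CH2:6].C[NH:1][CH2:5]C`. In this step, as in every member of its class, a carbon-hydrogen bond forms, a hydrogen-nitrogen bond forms, two carbon-hydrogen bonds break, a carbon-carbon single bond becomes a double bond and a carbon-nitrogen double bond becomes a single bond; the members are steps that start from two molecules, all from a public data set and recomputed here. In the steps of one class the same bonds change and the same ones share an atom; the members have at most 9 non-hydrogen atoms.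

What are the two molecules? One is an imine, `C/[CH:5]=[N:1]\C`, with its double bond between C5 and N1. N1 carries a methyl group, and C5 carries a methyl group and one hydrogen. The partner is propane, `C[CH2:7][CH3:6]`. Which of its carbons react? C7 is the central carbon: it holds a methyl group, C6, H7 and one other hydrogen. C6 is a terminal carbon, and H6 is one of its three hydrogens. Where does each hydrogen go? H7 passes from C7 to C5: C7-H7 breaks and H7-C5 forms. H6 passes from C6 to N1: C6-H6 breaks and H6-N1 forms. At the saddle point, N1, C5, H7, C7, C6 and H6 form a ring of six atoms. And what do you get? You get propene, `[CH2:6]=[CH:7]C`, where C7-C6 has risen to a double bond, and the amine `C[CH2:5][NH:1]C`, where C5-N1 has dropped to a single bond. N1 now bears the former H6, and C5 bears the former H7.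

On geometries from B3LYP-D3(BJ)/def2-SVP throughout: electronic energies in the gas phase, with barriers from the separated molecules. From M06-2X/def2-TZVP to ωB97M-V/def2-TZVP this step's barrier goes from 51.2 kcal/mol to 52.7 kcal/mol: by +1.5 kcal/mol. Of its class 54 steps are computed alike: for them that move has a median of +1.1 kcal/mol, and eight of ten lie between +0.3 kcal/mol and +1.8 kcal/mol: this step lies inside that span. The barrier at ωB97M-V/def2-TZVP of a next step computed alike is estimated by its barrier at M06-2X/def2-TZVP with the class's median added, give or take 0.8 kcal/mol: of the steps counted, eight of ten or more bear that out. If nothing is added, this step's barrier at M06-2X/def2-TZVP is 1.5 kcal/mol off the one at ωB97M-V/def2-TZVP; the class's median added gives a sum of 52.3 kcal/mol, 0.4 kcal/mol away: within the allowance. This step is itself among the 54 steps counted.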